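You want the bonds that have to be made and broken, named by their labels, and you read them off this step: `[CH3:7][OH:4].C/[N:6]=[CH:2]/c1ccncc1>>[CH2:7]=[O:4].C[NH:6][CH2:2]c1ccncc1`. The step drawn here, read from left to right, is an uncatalysed transfer of two hydrogens from an alcohol to an imine. Which bonds are new on the product side? H7-C2 forms and H4-N6 forms. Which are gone? H7-C7 breaks and O4-H4 breaks. Where do the two hydrogens begin? Both begin on the alcohol, methanol, `[CH3:7][OH:4]`, where H4 sits on oxygen O4 and H7 on carbon C7. H4 passes from O4 to N6, and H7 passes from C7 to C2. What becomes of the alcohol? C7-O4 rises to a double bond, giving formaldehyde, `[CH2:7]=[O:4]`, with two hydrogens on C7. And the imine, `C/[N:6]=[CH:2]/c1ccncc1`? C2-N6 drops to a single bond. N6 carries a methyl group. C2 carries a hydrogen and a six-membered pyridine ring, joined through the ring carbon opposite the ring nitrogen. In the product amine, `C[NH:6][CH2:2]c1ccncc1`, N6 holds the former H4, the methyl group and C2, while C2 holds the former H7, its original hydrogen, the ring and N6.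

All energies are electronic energies in the gas phase; a reaction energy is the difference between the separate, relaxed molecules of the two sides; only the level of the energy changes: the geometries are those of B3LYP-D3(BJ)/def2-SVP. The reaction energy of this step is 1.8 kcal/mol at B3LYP-D3(BJ)/def2-SVP, 4.0 kcal/mol at B3LYP-D3(BJ)/def2-TZVP; the shift is +2.2 kcal/mol. Within the class, over 168 counted steps, shifts run from +1.2 kcal/mol to +3.2 kcal/mol in eight cases of ten, with a median of +2.1 kcal/mol; this step is among those counted and lies inside that span. Given a further step of the class, add 2.1 kcal/mol to its reaction energy at B3LYP-D3(BJ)/def2-SVP to estimate the one at B3LYP-D3(BJ)/def2-TZVP, with a margin of 1.1 kcal/mol (how far the span above reaches from its median); what the margin covers is the shift's spread among the counted steps, not the error of either level. On this step: 1.8 kcal/mol plus 2.1 kcal/mol gives 3.9 kcal/mol; the value computed at B3LYP-D3(BJ)/def2-TZVP is 4.0 kcal/mol, a gap of 0.1 kcal/mol, inside the margin.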